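`CC(=O)N(C)[C:6](=[CH2:4])[CH-:9][N+:7](C)=[CH2:1]`

On the chain of reacting atoms in this step, an amide nitrogen sits on C6 and a methyl group sits on N7: `CC(=O)N(C)[C:6](=[CH2:4])[CH-:9][N+:7](C)=[CH2:1]>>CC(=O)N(C)[C:6]1=[CH:9][N:7](C)[CH2:1][CH2:4]1`. The step drawn here, read from left to right, is a 1,5-electrocyclisation of a C-vinyl azomethine ylide.

What is the reactant? It is an open chain with no ring anywhere in it, and its five reacting atoms run in the order C4, C6, C9, N7, C1. C4 is a methylene end, doubly bonded to C6. C1 is the other methylene end, doubly bonded to N7. Between these two double bonds, C9 bears one hydrogen and the formal negative charge, while N7 bears the formal positive charge. The molecule as a whole is neutral.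

What sits at each reacting atom? The amide nitrogen on C6 bears a methyl group and an acetyl group, and neither of these belongs to the reacting chain. N7 bears its methyl group. C1 and C4 each bear two hydrogens and no other substituent. C9 has its one hydrogen and no substituent.

Which bonds change? C1-C4 forms and joins the two methylene ends. C9-C6 rises to a double bond. C6-C4 drops to a single bond, and N7-C1 drops to a single bond. One bond is new in this step, and no bond breaks.

What is new in the product? The product, `CC(=O)N(C)C1=CN(C)CC1`, has a five-membered ring with one nitrogen in it, and it carries no formal charge. The amide nitrogen now stands on a ring double bond.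

Barriers from the reactant at its lowest located minimum, in electronic energy, in the gas phase, on geometries optimised at B3LYP-D3(BJ)/def2-SVP.

This step's barrier reads 9.4 kcal/mol at B3LYP-D3(BJ)/def2-SVP and 10.6 kcal/mol at B3LYP-D3(BJ)/def2-TZVP, a move by +1.2 kcal/mol. Of its class 93 steps are computed alike: for them that move has a median of +0.5 kcal/mol, and eight of ten lie between +0.3 kcal/mol and +1.0 kcal/mol: this step lies over the upper end of that span. A small median move, +0.5 kcal/mol: what counts on a next step of this class computed alike is the allowance, 0.5 kcal/mol around the barrier at B3LYP-D3(BJ)/def2-SVP with the median added: it held in eight of ten or more of these steps. This step's own sum, 9.9 kcal/mol, misses its barrier at B3LYP-D3(BJ)/def2-TZVP by 0.7 kcal/mol: more than the allowance; with nothing added the two barriers lie 1.2 kcal/mol apart; this step is one of the 93 steps counted.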